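The forecaster thought at once of a shift of a carbon group from one atom to its second neighbour. The drawn structures allow the bookkeeping to be checked. The reactant is `[H]/N=[C:4]([C:3](C)=[NH:6])\[C:9](N)=N/[H]` and the product is `[H]/N=[C:9](/N)[NH:6][C:3](C)=[C:4]=N`. In the reactant C4 is an imino carbon bonded to C3 and to C9. C3 bears a methyl group and the imino nitrogen N6. C9 bears an amino group and an imino group. In the product the bond C4-C9 is lost and C9-N6 is a new bond. C4-C3 rises to a double bond, and C3-N6 drops to a single bond. The reacting atoms C4, C3, N6 and C9 form a ring of four atoms at the transition state.

The forecaster reasoned that a migrating carbon bonded to both termini at once would have poor overlap in so small a ring. It reasoned that the amino and imino groups on C9 could spread out any charge arising there, and that the lone pair on N6 should be able to attack C9. The forecaster judged the cumulated product to be poorer in energy than the conjugated reactant, so the barrier was expected to be high. Both changing bonds were expected to be stretched at the transition state. The forecaster thought that the breaking bond would be the longer of the two because the product should be the less stable side. The forecaster concluded that the geometry would be central.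

Now the geometry that the calculation gives. The saddle point shows C9-N6 at 1.58 Å and C4-C9 at 2.05 Å at the transition state. A word on definitions comes before the electronic description: the charges are IAO charges and the bond orders are of Wiberg's kind, in the IAO basis, at B3LYP-D3(BJ)/def2-SVP on the data set's geometries. The calculation gives a bond order of 0.73 for C9-N6 at the transition state and a bond order of 0.43 for C4-C9. On how far each has come: C9-N6 has made 67% of its change in bond order, and C4-C9 has made 57% of its change in bond order. On average the two forming and breaking bonds stand at 62% of their change in bond order. The two bonds of the ring that stay in place have a bond order of 1.09 for C4-C3 and a bond order of 1.61 for C3-N6. The calculation further gives a synchronicity of 0.92 at the transition state. The charges come out as 0.31 e on C9 at the transition state, -0.10 e on C4 and -0.22 e on N6.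

The question of height comes next, and it needs a convention: the level is B3LYP-D3/TZVP in the gas phase and the energies are given in electronic energy, unless something else is named; a barrier is counted from the reactant as the data set optimised it on its own. The RGD1 data set gives the energies, at B3LYP-D3/TZVP; ours, on the set's geometries, are the bond orders and charges, at B3LYP-D3(BJ)/def2-SVP; the set assigned the saddle point to this reaction with a trained classifier, and it reports no path followed from it at a DFT level. For the forward direction the calculation gives a barrier of 65.5 kcal/mol in electronic energy at B3LYP-D3/TZVP in the gas phase (above the reactant as the data set optimised it on its own). Between the two sides it gives a reaction energy in electronic energy at B3LYP-D3/TZVP in the gas phase (between the molecules of the two sides, each as the data set optimised it on its own) that comes to 10.8 kcal/mol. For the way back it gives a reverse barrier in electronic energy at B3LYP-D3/TZVP in the gas phase (above the product as the data set optimised it on its own) that comes to 54.7 kcal/mol.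

The verdicts can be taken item by item. On the height: the blind forecast of 44.0 kcal/mol for the barrier in electronic energy at B3LYP-D3/TZVP in the gas phase (above the reactant as the data set optimised it on its own) came out 21.5 kcal/mol too low. On the carbon-nitrogen distance: the blind forecast of 1.95 Å for C9-N6 at the transition state came out 0.37 Å too long. On the carbon-carbon distance: the forecast of 2.05 Å for C4-C9 came out exactly right, which counts as a hit. On the position of the saddle point: the blind forecast that the transition state would be central does not hold: the saddle point is late.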